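`C[B:7](C)[O:2][C:9](c1ccco1)=[CH2:5].[CH2:4]=[O:8]`

Take the bonds to be made and broken, C5-C4, B7-O8 and O2-B7, and find their atoms in `C[B:7](C)[O:2][C:9](c1ccco1)=[CH2:5].[CH2:4]=[O:8]>>C[B:7](C)[O:8][CH2:4][CH2:5][C:9](c1ccco1)=[O:2]`. The step drawn here, read from left to right, is an aldol addition of a boron enolate to an aldehyde over a ring of six in which boron passes from the enolate's oxygen to the aldehyde's.

What stands on the left? One molecule is the boron enolate: C5 is a methylene end joined by a double bond to C9, and O2 ties C9 to B7. C9 also carries a furan ring, attached through the ring carbon next to the ring oxygen, and B7 carries two methyl groups. The other molecule is formaldehyde, in which C4 is doubly bonded to O8 and bears two hydrogens. Do you see any formal charges? There are none on either side.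

And on the right? You have one open-chain molecule, running from O8 through C4 and C5 to C9. Which bonds are new? C5-C4 forms and joins the methylene end to the aldehyde carbon, and B7-O8 forms and puts boron on the aldehyde's oxygen. O2-B7 is lost. C9-O2 rises to a double bond, which makes the product a ketone, while C5-C9 drops to a single bond and O8-C4 drops to a single bond. Does a stereocentre arise? C4 and C5 each bear two hydrogens in the product, so neither is one.

Throughout this class two molecules become one; geometries, harmonic frequencies and energies are all computed at B3LYP-D3(BJ)/def2-SVP in the gas phase; for both reaction energies the reactant side's energy is taken off the product side's: a difference between the separate, relaxed molecules of the two sides; for the free energies every species is an ideal gas at 1 atm and 298.15 K; the entropy term is minus the temperature times the change of entropy, product side less reactant side, a plus sign for entropy lost. This step's reaction energy is -37.0 kcal/mol in electronic energy and -20.9 kcal/mol in free energy: a correction of +16.1 kcal/mol. +12.4 kcal/mol is the entropy term by itself: two freely moving molecules have become one, which trades translation and rotation for vibration; zero-point energy and thermal enthalpy make up the other +3.7 kcal/mol of the correction. Leaving the class aside and counting all 30,148 computed steps in which two molecules become one, none larger than 28 non-hydrogen atoms, the corrections have +18.1 kcal/mol as their median, and four in five of them lie from +16.0 kcal/mol to +19.8 kcal/mol; for a similar step of a class not counted here the rule by the count of molecules says: add 18.1 kcal/mol to its electronic reaction energy; margin 2.1 kcal/mol. The margin is too narrow for some kinds of joining, though, whose correction is only about 15 kcal/mol. Narrowed to this class (70 counted steps) the median correction is +16.3 kcal/mol and four in five fall between +15.0 kcal/mol and +16.9 kcal/mol; this step's own correction lies inside that range. On a further step of the class the estimate of the reaction energy in free energy is its electronic reaction energy plus 16.3 kcal/mol, with a margin of 1.3 kcal/mol (that range's widest reach from the median: at least four in five of the counted corrections are inside that margin); neither margin says how accurate a reaction energy is at this level: each measures the spread of the correction. For this step the estimate by the count of molecules is -18.9 kcal/mol, the computed value -20.9 kcal/mol: 2.0 kcal/mol away, inside the count's margin of 2.1 kcal/mol. The class's rule, worked likewise: -37.0 kcal/mol plus 16.3 kcal/mol gives -20.7 kcal/mol, and that lies 0.2 kcal/mol from the computed -20.9 kcal/mol, inside the class's margin of 1.3 kcal/mol; the nearer estimate is the class's.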